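Let us put the two partners on the board and read them slowly. `CC/[CH:9]=[N+:4](/C)[CH2-:8].CS[C:7]#[CH:1]>>CC[C@@H:9]1[N:4](C)[CH2:8][CH:1]=[C:7]1SC` On the left partner, C9 carries an ethyl group and one hydrogen, and a double bond joins it to N4. N4 carries a methyl group and a formal positive charge. C8, also bonded to N4, is a methylene end with a formal negative charge. So C9, N4 and C8 make a chain with the nitrogen in the middle. On the right partner, C7 carries a methylthio group, C1 carries one hydrogen, and a triple bond joins the two. The step drawn here, read from left to right, is a 1,3-dipolar cycloaddition of an azomethine ylide to an alkyne.

Now we read the right-hand side of the arrow. Two bonds form, C9-C7 and C8-C1. C9-N4 drops to a single bond. C7 and C1 stay bonded to each other, and the drawing gives them a double bond. The ethyl group stays on C9, the methylthio group stays on C7, and the methyl group stays on N4. The product holds a five-membered ring with one nitrogen in it.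

Three things are open for us: where the transition state lies, how far the bond changes have come there, and how high it stands. For the energies, barriers are counted from the complex of the two partners; unless something else is named they are given in electronic energy, in the gas phase, at B3LYP-D3(BJ)/def2-SVP. For the bonds, by bond order is meant the Wiberg bond order in the IAO basis, by charge the IAO charge.

Where on the way from the two partners to the ring does the transition state lie? The transition state lies at 18% of the stretch of the path in which the bonds change. How far have the bond changes come at that point? Judged by how far the bond changes have come at the transition state, 14% on average (under 40% early, over 60% late), the transition state is early; the per cent of the stretch says where it lies on the way, which is another measure. As for the profile, the path has a single stage. How high does the transition state stand? The climb comes out as a barrier of 1.6 kcal/mol at B3LYP-D3(BJ)/def2-SVP in the gas phase, in electronic energy, above the complex of the two partners. Beside it stands a barrier of 2.3 kcal/mol at ωB97M-V/def2-TZVP//B3LYP-D3(BJ)/def2-SVP in the gas phase, in electronic energy, above the complex of the two partners.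

Now we turn to the four carbons C9, C7, C8 and C1 and look at the two pairs that are joining. 25% of the way along the stretch of the path in which the bonds change the electronic energy at B3LYP-D3(BJ)/def2-SVP in the gas phase lies 1.2 kcal/mol above the complex of the two partners; C9-C7 measures 2.55 Å (bond order 0.20), C8-C1 measures 2.39 Å (0.28).

We stay with the same pairs, C9 with C7 and C8 with C1, and go on along the path. 97% of the way along that stretch the energy lies at -61.6 kcal/mol; C9-C7 measures 1.63 Å (bond order 0.92), C8-C1 measures 1.55 Å (0.98). At 97% of that stretch the path is not yet at its end: the energy there lies 17.7 kcal/mol above the minimum at the product end of the path. The step as a whole has a reaction energy of -79.3 kcal/mol at B3LYP-D3(BJ)/def2-SVP in the gas phase, in electronic energy, between the minima at the two ends of the path.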